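`[CH:8]#[N+:1][O-:6].CS(=O)(=O)/[N:3]=[CH:2]/C`

Swap one group and leave everything else alone: the hydrogen on C8 of `[CH:8]#[N+:1][O-:6]` becomes a chlorine on C8 of `Cl[C:8]#[N+:1][O-:6]`. Both reactions take the partner `CS(=O)(=O)/[N:3]=[CH:2]/C`. Here is the hydrogen member as drawn, `[CH:8]#[N+:1][O-:6].CS(=O)(=O)/[N:3]=[CH:2]/C>>CS(=O)(=O)[N:3]1[CH:8]=[N:1][O:6][C@@H:2]1C`, and here is the chloro member, `Cl[C:8]#[N+:1][O-:6].CS(=O)(=O)/[N:3]=[CH:2]/C>>CS(=O)(=O)[N:3]1[C:8](Cl)=[N:1][O:6][C@@H:2]1C`.

Read the drawing with me. What happens to these atoms? C8-N3 forms, O6-C2 forms, N3-C2 drops to a single bond, C8-N1 drops to a double bond, and a ring of five atoms closes through N3, C8, N1, O6 and C2. And where does the changed group sit? On C8 itself, one of the atoms that gains a bond.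

That leaves you with some open questions. What does a chlorine on that atom do to the barrier? What happens at C8-N3, the new bond at the changed atom? And does O6-C2, at the other end of the forming ring, respond as well?

Take the barrier. Energies are given in electronic energy at ωB97M-V/def2-TZVP//B3LYP-D3(BJ)/def2-SVP in the gas phase and a barrier is counted from the separated molecules, unless something else is named. In the calculation, from the hydrogen member to the chloro member the barrier in electronic energy above the separated molecules at ωB97M-V/def2-TZVP//B3LYP-D3(BJ)/def2-SVP in the gas phase goes down by 4.8 kcal/mol, from 11.7 kcal/mol to 6.9 kcal/mol.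

Now look at each member's transition state, one bond at a time. You start at the changed atom, with the new bond there: how long is it at each saddle point? C8-N3 at the transition state of the hydrogen member, 2.08 Å, is shorter than that bond at the transition state of the chloro member, 2.12 Å. Then move across the forming ring to the other new bond, O6-C2, and put the same question. O6-C2 at the transition state of the hydrogen member, 2.16 Å, is shorter than that bond at the transition state of the chloro member, 2.21 Å.

Lengths are one measure. What about how far a bond has come? Bond orders are Wiberg bond orders in the IAO basis, at B3LYP-D3(BJ)/def2-SVP. For the bond at the changed atom, the share of its change in bond order that C8-N3 has made at the transition state of the hydrogen member, 31%, and that at the transition state of the chloro member, 26%, are about the same. Now take each member by itself and compare its two new bonds: which one has got further? At the transition state of the hydrogen member, O6-C2 and C8-N3 are about equally far along, and C8-N3 and O6-C2 are about equally far along at the transition state of the chloro member. Where on the path do these saddle points stand? The transition state is early in both members.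

Then go on to the ring products, `C[C@H]1ON=CN1S(C)(=O)=O` and `C[C@H]1ON=C(Cl)N1S(C)(=O)=O`, and ask where each step ends. The reaction energy in electronic energy between the separate, relaxed molecules of the two sides at ωB97M-V/def2-TZVP//B3LYP-D3(BJ)/def2-SVP in the gas phase for the chloro member, -49.9 kcal/mol, is lower than that for the hydrogen member, -42.5 kcal/mol.

To close, place this beside the barriers you met at the start: the barrier in electronic energy above the separated molecules at B3LYP-D3(BJ)/def2-SVP in the gas phase for the hydrogen member, 7.0 kcal/mol, is higher than that for the chloro member, 1.4 kcal/mol.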